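Notes to self, for later, on this one step: `C[C:2]1=[CH:1][C:7](=O)[C@@:3]1(C)Cl>>C/[C:2]([CH:1]=[C:7]=O)=[C:3](\C)Cl`.

First look: the forecaster thought that the ring would unfold into an open chain and that the groups on C3 would turn as it opens. Now the drawing itself, line by line. The left side holds a four-membered ring. Its atoms are C1, C2, C3 and C7. C7 carries the carbonyl oxygen. C1 bears one hydrogen and is double-bonded to C2. C2 carries a methyl group, and C3 carries a methyl group and a chlorine. On the right side the ring is gone. C7-C3 breaks, C7-C1 rises to a double bond, C2-C3 rises to a double bond and C1-C2 drops to a single bond. C7 ends up with double bonds to both C1 and its oxygen, and C3 keeps its methyl group and its chlorine.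

The step drawn here, read from left to right, is an electrocyclic ring opening of a cyclobutenone to a vinylketene.

Three things I want from this step: how high the climb is, how long C7-C3 gets at the top, and where on the path the top sits. The forecast comes before any number.

The forecaster judged the groups on C3 to matter most because C3 is the end whose groups rotate. The forecaster reasoned that the chlorine would rotate outward and feed its lone pairs into the developing pi system, but it mistook the direction: the drawn product has the chlorine cis to the ketene group, so the chlorine turns inward. On the forecaster's premise of an outward turn, the chlorine should bring the barrier below that of an unsubstituted ring. The forecaster assumed that the methyl on C2 would have little electronic influence on the breaking bond. The forecaster argued that the carbonyl would leave C7 short of electrons and that this would pair well with a donor at C3. The forecaster concluded that these effects should pull the barrier down, and it guessed a figure accordingly.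

For the shape of the path, the forecaster reasoned that the opened ring's gain would roughly balance the lost sigma bond. The reaction should then be close to thermoneutral, and the saddle point should sit near the middle of the path. The forecaster expected the breaking bond to be well stretched there but still unsevered, and it guessed a length typical of a bond breaking in an opening of this sort.

Now the climb. By convention here, barriers are counted from the reactant at its lowest located minimum; unless something else is named they are given in electronic energy, in the gas phase, at PBE0-D3(BJ)/def2-SVP//B3LYP-D3(BJ)/def2-SVP.

On the geometries optimised at B3LYP-D3(BJ)/def2-SVP, the saddle point's and those of the minima on both sides, the barrier in electronic energy above the reactant at its lowest located minimum in the gas phase comes to 34.3 kcal/mol at B3LYP-D3(BJ)/def2-SVP, 34.5 kcal/mol at B3LYP-D3(BJ)/6-31G(d), 35.4 kcal/mol at PBE0-D3(BJ)/def2-TZVP, 38.7 kcal/mol at ωB97X-D/6-311+G(d,p) and 37.2 kcal/mol at PBE0-D3(BJ)/def2-SVP.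

The blind forecast of 28.0 kcal/mol for the barrier in electronic energy above the reactant at its lowest located minimum at PBE0-D3(BJ)/def2-SVP//B3LYP-D3(BJ)/def2-SVP in the gas phase was 9.2 kcal/mol too low.

Next question: how much does the medium do?

Going from the gas phase to a conductor-like polarizable continuum model of toluene at B3LYP-D3(BJ)/def2-SVP, in electronic energy, moves the barrier, counted from the reactant at its lowest located minimum, by 0.8 kcal/mol, which counts as about the same.

Going from the gas phase to a conductor-like polarizable continuum model of acetonitrile at B3LYP-D3(BJ)/def2-SVP, in electronic energy, raises the barrier, counted from the reactant at its lowest located minimum, by 1.5 kcal/mol.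

Going from the gas phase to the SMD (solvation model based on density) continuum model of acetonitrile at B3LYP-D3(BJ)/def2-SVP, in electronic energy, raises the barrier, counted from the reactant at its lowest located minimum, by 1.7 kcal/mol.

Between the two sides of the step stands a reaction energy in electronic energy between the separate, relaxed molecules of the two sides at PBE0-D3(BJ)/def2-SVP//B3LYP-D3(BJ)/def2-SVP in the gas phase that comes to 3.0 kcal/mol.

On to the breaking bond. The optimised structures have C7-C3 at 1.57 Å at the reactant end of the path and then C7-C3 at 2.17 Å at the transition state.

The forecast of 2.10 Å for C7-C3 was 0.07 Å too short, which counts as a hit.

For the electronic side, charges are IAO charges and bond orders are Wiberg bond orders in the IAO basis, at B3LYP-D3(BJ)/def2-SVP.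

The calculation sets C7 with a charge of 0.37 e at the reactant end of the path beside C7 with a charge of 0.41 e at the transition state.

The other end of the breaking bond has C3 with a charge of 0.01 e at the reactant end of the path beside C3 with a charge of -0.08 e at the transition state.

The bonds of the step stand at C7-C3 with a bond order of 0.37, C7-C1 with a bond order of 1.36 and C2-C3 with a bond order of 1.31.

Alongside these comes C1-C2 with a bond order of 1.37.

In terms of progress, C7-C3 has covered 62% of the way to its product bond order, and the path has a single stage.

As to the position along the path, the blind forecast that the transition state would be central does not hold: the saddle point is late.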